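Bonds to make and break, by atom label, in this drawing: `c1ccc(O[C:4]([CH:3]=[C:7]=[O:10])=[O:9])cc1.C[C:1]#[CH:5]>>C[c:1]1[c:7](=[O:10])[cH:3][c:4](Oc2ccccc2)[o:9][cH:5]1`. The step drawn here, read from left to right, is a [4+2] cycloaddition of an alpha-oxoketene with an alkyne to a 4H-pyran-4-one. Two bonds have to be made, O9-C5 and C7-C1, and every atom of both starting molecules ends up in the product. The first starting molecule is a phenyl ester that carries a ketene unit on its acyl carbon. C4 is the ester carbon, double-bonded to O9 and single-bonded to C3 and to the phenoxy oxygen. C3 carries one hydrogen and is double-bonded to C7, and C7 is double-bonded to O10. The second starting molecule is propyne: a triple bond joins C1, which carries the methyl group, to C5, which carries the terminal hydrogen. The product is a six-membered ring with one oxygen in it. O9 is that ring oxygen, joined to C4 and C5, and C7 is now joined to C3 and C1. O9-C4 drops to a single bond, and C3-C7 drops to a single bond. C4-C3 rises to a double bond. C5-C1 drops to a double bond. In the product, the methyl-bearing C1 stands beside the carbonyl carbon C7, and the hydrogen-bearing C5 stands beside the ring oxygen. The phenoxy group on C4 stands between O9 and C3. The geometries come from B3LYP-D3(BJ)/def2-SVP and stay the same at both levels; reaction energies are differences between the separate, relaxed molecules of the two sides; the energies are electronic, in the gas phase. The reaction energy of this step is -43.0 kcal/mol at B3LYP/def2-SVP, -49.6 kcal/mol at B3LYP-D3(BJ)/def2-SVP: the reaction energy shifts by -6.6 kcal/mol. Within the class, over 277 counted steps, the median shift is -6.0 kcal/mol, with eight of ten between -7.2 kcal/mol and -4.8 kcal/mol; this step is among those counted and lies inside that span. On a further step of the class, take 6.0 kcal/mol off its reaction energy at B3LYP/def2-SVP to estimate the one at B3LYP-D3(BJ)/def2-SVP, with a margin of 1.2 kcal/mol, as far as that span reaches from the median; that margin is on the change of level alone. This step by the rule: -43.0 kcal/mol less 6.0 kcal/mol comes to -49.0 kcal/mol; at B3LYP-D3(BJ)/def2-SVP the calculation gives -49.6 kcal/mol; the difference, 0.6 kcal/mol, is inside the margin.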